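The forecaster had the drawing of the reaction, `CO[B:5](OC)[C@@H:7]1[CH:1]=[CH:3][CH:6]=[C:8]1Br>>CO[B:5](OC)[C@H:1]1[CH:7]=[C:8](Br)[CH:6]=[CH:3]1`, along with the bonds that change, the level of theory and the medium. What it lacked was every number of the calculation: energies, lengths, bond orders and charges.

The drawing is plain enough to read. The reactant holds a five-membered carbon ring. C7 is the saturated ring carbon, and it carries a hydrogen and the boron atom B5, which in turn carries two methoxy groups. C7 is joined to C1 on one side and to C8 on the other, and the bromine sits on C8. On the product side B5 sits on C1, which is now the saturated carbon, while the bromine stays on C8. The new bond B5-C1 forms and B5-C7 breaks. C7-C8 and C3-C6 rise to double bonds, and C1-C3 and C6-C8 drop to single bonds.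

The step drawn here, read from left to right, is a [1,5]-sigmatropic shift of a boryl group around a cyclopentadiene ring.

The forecaster reasoned that the empty p orbital on boron would let it bridge C1 and C7. It argued that this bridge should make the shift easy compared with the same move of a hydrogen. The forecaster then judged that lone pairs on the two methoxy oxygens would feed that empty orbital. It reasoned that boron would accept less from the ring and that the barrier should be somewhat raised. It guessed a barrier with both effects in mind.

The forecaster reasoned that bromine on a doubly bonded ring carbon at both ends should change the energy very little. It concluded that the step would be close to thermoneutral. It argued that the bond lost and the bond made were of one kind and that the transition state should lie central. It expected boron to stand about equally far from C1 and C7. It pictured both partial bonds stretched past a normal boron-carbon single bond and still bonding. It guessed that the bond to C1 would be marginally longer than the one to C7 because the bromine side was slightly perturbed.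

Now to the calculation, starting with how hard the step is to climb.

Unless the sentence names something else, read every energy as electronic energy at ωB97M-V/def2-TZVP on geometries from B3LYP-D3(BJ)/def2-SVP in the gas phase and every barrier as measured from the minimum at the reactant end of the path.

For the boron shift drawn above, the calculation gives a 14.7 kcal/mol barrier in electronic energy above the minimum at the reactant end of the path at ωB97M-V/def2-TZVP//B3LYP-D3(BJ)/def2-SVP in the gas phase. The blind forecast of 18.0 kcal/mol for the barrier in electronic energy above the minimum at the reactant end of the path at ωB97M-V/def2-TZVP//B3LYP-D3(BJ)/def2-SVP in the gas phase proved 3.3 kcal/mol too high.

Comparing product and reactant gives a reaction energy of 0.7 kcal/mol in electronic energy between the minima at the two ends of the path at ωB97M-V/def2-TZVP//B3LYP-D3(BJ)/def2-SVP in the gas phase.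

Next comes the geometry of the bridge, beginning with the bond that has to break. The drawn reactant has boron on C7, and the optimised structure has a B5-C7 distance of 1.60 Å at the reactant end of the path. The saddle point shows a B5-C7 distance of 1.80 Å at the transition state. The forecast of 2.00 Å for B5-C7 proved 0.20 Å too long.

Boron's new partner is C1, and the same structure has a B5-C1 distance of 1.81 Å. The forecast of 2.05 Å for B5-C1 proved 0.24 Å too long. Boron ends on C1 with a B5-C1 distance of 1.60 Å at the product end of the path.

Lengths say where the atoms are, and bond orders give a second reading of the same structure. By bond order is meant the Wiberg bond order in the IAO basis, by charge the IAO charge, at B3LYP-D3(BJ)/def2-SVP.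

The bridge itself shows B5-C1 with a bond order of 0.49 at the transition state and B5-C7 with a bond order of 0.49. The ring bonds headed for double character show C7-C8 with a bond order of 1.29 and C3-C6 with a bond order of 1.45. Those headed for single character show C1-C3 with a bond order of 1.31 and C6-C8 with a bond order of 1.42.

The charges on the atoms of the bridge are worth a look as well, each one taken at both points of the path. Boron holds 0.51 e on B5 at the reactant end of the path and 0.51 e on B5 at the transition state. The carbon it leaves carries -0.27 e on C7 at the reactant end of the path and -0.22 e on C7 at the transition state. The carbon it moves to carries -0.15 e on C1 at the reactant end of the path and -0.21 e on C1 at the transition state.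

How far has each boron-carbon bond come at the top of the climb? B5-C1 has made 53% of its change in bond order, and B5-C7 has made 46% of its change in bond order. On average the two forming and breaking bonds stand at 50% of their change in bond order, with a synchronicity of 0.93 at the transition state. The blind forecast that the transition state would be central holds: the saddle point is central.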